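`c1c(s[c:3]([c:6]1C(N)=O)[NH:4][C:1](=[O:2])[CH:7]1CCCC1)-c1ccccc1`
`c1(Cl)[c:11]([cH:10]ccn1)[NH:15][C:8](=[O:9])[c:12]1[cH:13]c(N(Cc2cccc([N+]([O-])=O)c2)C(CCl)=O)cc(c1)C(F)(F)F`

Rings first. A thiophene carries a phenyl ring through a single bond, a primary carboxamide at C6 and the amide nitrogen N4 at C3, and that amide runs out through C1 to a cyclopentane ring at C7: `c1c(s[c:3]([c:6]1C(N)=O)[NH:4][C:1](=[O:2])[CH:7]1CCCC1)-c1ccccc1`, compound P. The second drawing is built around a benzene ring holding a trifluoromethyl group, a tertiary amide nitrogen and, at C12, the carbonyl carbon C8. That tertiary nitrogen also holds a chloroacetyl group and a methylene leading to a nitrobenzene ring, while N15 leads on to a pyridine ring at C11, with chlorine on the ring carbon beside C11: `c1(Cl)[c:11]([cH:10]ccn1)[NH:15][C:8](=[O:9])[c:12]1[cH:13]c(N(Cc2cccc([N+]([O-])=O)c2)C(CCl)=O)cc(c1)C(F)(F)F`, compound Q.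

Both energies and geometries stem from OrbMol v2, a neural network potential. Now look at the secondary amide in each drawing. In each the step is a rotation around the carbon-nitrogen bond of an N-aryl amide. Alike at the moving part: a carbonyl carbon with its oxygen, and a nitrogen holding one hydrogen and one aromatic ring carbon. Different: in compound P the ring on nitrogen is the thiophene, with C3 between the ring sulfur and C6, and the carbonyl carbon holds the saturated ring carbon C7. In compound Q the ring on nitrogen is the pyridine, and the carbonyl carbon holds the aromatic C12.

Compound P goes first, with O2 on C1, and C3 and H4 on N4. Counting starts at the first minimum, in gas-phase electronic energy. Getting over costs a 19.0 kcal/mol barrier for compound P. One starting conformer of each molecule was followed. The step of compound P ends 7.5 kcal/mol above its start, which leaves a barrier of 11.5 kcal/mol for the way back of compound P. In the first minimum C3 of compound P stands on the side of O2, and in the second minimum H4 does. In the first minimum the torsion angle O2-C1-N4-C3 of compound P is about 0°, at the saddle point -72°, in the second minimum about 180°. At the transition state the dihedral angle O2-C1-N4-H4 of compound P comes to 72°; it is about 180° in the first minimum and about 5° in the second minimum. At the saddle point C3 and H4 of compound P straddle the carbonyl plane and lean toward O2. Now the bond doing the turning. C1-N4 of compound P goes from 1.37 Å in the first minimum to 1.45 Å at the saddle point and to 1.39 Å in the second minimum. The sum of the three bond angles at N4 of compound P goes from 360° in the first minimum to about 350° at the transition state and to 360° in the second minimum. Keep an eye on the neighbouring bonds, C3-N4 and C1-C7, as well. In the first minimum the tilt about C3-N4, counted from flat, of compound P is about 0°, at the transition state about 20°, in the second minimum about 15°. C1-C7 of compound P is 1.51 Å in the first minimum, 1.50 Å at the saddle point and 1.51 Å in the second minimum. The group joined through C1-C7 of compound P turns as well.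

The potential approximates ωB97M-V in def2-TZVPD. On to compound Q, with O9 on C8, and C11 and H15 on N15. Its path passes through a saddle point 14.0 kcal/mol above the start for compound Q, with 10.7 kcal/mol for the reverse step of compound Q. The step of compound Q ends 3.3 kcal/mol above its start. C11 and H15 of compound Q trade places: C11 is on the side of O9 in the first minimum, H15 in the second minimum. In the first minimum the torsion O9-C8-N15-H15 of compound Q is about 170°, at the transition state 66°, in the second minimum about 10°. The dihedral angle O9-C8-N15-C11 of compound Q reads -69° at the saddle, against about 0° in the first minimum and about -165° in the second minimum. At the transition state both groups on N15 of compound Q lean toward O9, one on each face of the carbonyl plane. C8-N15 of compound Q is 1.36 Å in the first minimum, 1.44 Å at the saddle point and 1.37 Å in the second minimum. The total of the bond angles around N15 of compound Q moves from 360° through about 345° at the saddle point to 360°. C8-C12 of compound Q goes from 1.50 Å in the first minimum to 1.49 Å at the saddle point and to 1.50 Å in the second minimum. Here both neighbours of the amide are aromatic rings, giving N15-C11 and C8-C12 to follow. A turn about N15-C11 of compound Q comes with the motion. The twist about N15-C11 (zero when flat) of compound Q is about 0° in the first minimum, about 25° at the transition state and about 40° in the second minimum. A turn about C8-C12 of compound Q comes with the motion. The departure from flat about C8-C12 of compound Q is about 35° in the first minimum, about 10° in the transition state and about 45° in the second minimum.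

One way over the top was computed in each molecule, and more may exist. Now put the two barriers side by side. From compound Q to compound P the barrier goes up by 5.0 kcal/mol. Back to the drawings: the thiophene and cyclopentane of compound P stand where compound Q has pyridine and benzene. These are different molecules, so a gap in barrier need not come from the axis alone.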